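Let us begin with the drawing: `C=[C:5](C)[C:6](C)=O.[H]/N=[CH:7]\N>>[H]/N=[C:7](\N)[C:6](C)=O.C=[CH:5]C`. Look at what sits around the reacting atoms. In the left-hand molecule C5 carries a methyl group and a methylene end by its double bond, and C5 is joined to C6. C6 carries another methyl group and the carbonyl oxygen, so you can read this unit as an acetyl group sitting on C5. In the other molecule C7 carries H7 and two nitrogens: an amino nitrogen, and a nitrogen bound by a double bond that bears a hydrogen of its own. On the right of the arrow, C7 carries the acetyl group in place of H7, and C5 carries the former H7 in place of the acetyl group.

So what has to happen? Compare the two sides. C6-C5 breaks and C7-H7 breaks, while C6-C7 forms and C5-H7 forms. Read it as a swap: the acetyl group goes over to C7 and H7 goes over to C5. The methylene end, the methyl groups and both nitrogens stay where they are. The reacting atoms C5, C6, C7 and H7 form a ring of four atoms at the transition state.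

What should you look for, given the structures alone? Take the reasoning of a forecaster who had no number to hand. The forecaster argued that the two nitrogens on C7 would push electron density toward that carbon, and that the carbonyl would make C6 an acceptor for it; the first premise is mistaken, since the doubly bonded nitrogen draws density away and leaves C7 electron-poor. The forecaster concluded that C6-C7 would start to form first and that the shift of H7 off C7 would come somewhat later. The forecaster judged that C6-C5 and C7-H7 would have to break while the new bonds were only partly formed, so the transition state should be central. The forecaster expected a single continuous descent from the transition state, so the path would run in one stage. The forecaster thought that an exchange of this kind across a ring of four atoms would get poor help from its orbitals, and it expected a very high barrier.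

Now to the calculation. Unless something else is named, an energy here is an electronic energy at B3LYP-D3(BJ)/def2-SVP in the gas phase, and a barrier is counted from the complex of the two partners. The bond orders are of Wiberg's kind, in the IAO basis and the charges are IAO charges.

Keep your eye on C5-H7 and C6-C7, the two bonds that form, and on C7-H7 and C6-C5, the two that break. Start near the reactant end of the stretch. 3% into the stretch of the path in which the bonds change, the electronic energy at B3LYP-D3(BJ)/def2-SVP in the gas phase stands at 26.1 kcal/mol above the complex of the two partners; C5-H7 is 1.91 Å long (bond order 0.02), C6-C7 is 2.37 Å long (0.04), C7-H7 is 1.08 Å long (0.83), C6-C5 is 1.57 Å long (0.94).

Where does the top of the climb lie? The transition state comes at 46% of the stretch of the path in which the bonds change. Read the same four bonds at that saddle point. 46% into the stretch of the path in which the bonds change, the electronic energy at B3LYP-D3(BJ)/def2-SVP in the gas phase stands at 79.8 kcal/mol above the complex of the two partners; C5-H7 is 1.39 Å long (bond order 0.30), C6-C7 is 1.92 Å long (0.44), C7-H7 is 1.48 Å long (0.23), C6-C5 is 1.85 Å long (0.51). On its place along the path, the blind forecast that the transition state would be central holds: judged by how far the bond changes have come, the transition state is central.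

How high is that saddle point? The climb comes out as a 79.8 kcal/mol barrier in electronic energy above the complex of the two partners at B3LYP-D3(BJ)/def2-SVP in the gas phase. Beside it stands an 82.7 kcal/mol barrier in electronic energy above the complex of the two partners at ωB97M-V/def2-TZVP//B3LYP-D3(BJ)/def2-SVP in the gas phase. The blind forecast of 60.0 kcal/mol for the barrier in electronic energy above the complex of the two partners at B3LYP-D3(BJ)/def2-SVP in the gas phase came out 19.8 kcal/mol too low.

Do the bonds of the ring change together or one after the other? Look at C6 for a start, the carbon that trades one partner for another. Along the path C6-C5 and C6-C7 change together. Then the sequence of C6-C7 and C7-H7. The blind forecast that C6-C7 would change before C7-H7 along the path has the numbers leaning against it: the bond orders at the saddle point put C7-H7 ahead, though the lead is not wide enough on every measure for a firm call.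

And the shape of the path as a whole? The forecast that the path would run in one stage holds: the path has a single stage.

Go on over the top and read the four bonds once more. 50% into the stretch of the path in which the bonds change, the electronic energy at B3LYP-D3(BJ)/def2-SVP in the gas phase stands at 77.9 kcal/mol above the complex of the two partners; C5-H7 is 1.27 Å long (bond order 0.43), C6-C7 is 1.90 Å long (0.53), C7-H7 is 1.61 Å long (0.13), C6-C5 is 1.88 Å long (0.43). At 50% of that stretch the path is not yet at its end: the energy there lies 79.1 kcal/mol above the minimum at the product end of the path. The calculation gives a reaction energy of -1.2 kcal/mol in electronic energy between the minima at the two ends of the path at B3LYP-D3(BJ)/def2-SVP in the gas phase.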